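Notes to self on the nitrogen loss from the bicycle. What the forecaster could see: the drawn structures, the list of bonds that change, the level, the medium and the question asked. What it could not see: any number from the calculation, whether energy, length or bond order.

The reactant `CN(C)C(=O)[C@H]1C[C@@H:2]2[N:8]=[CH:7][C@H:5]1[N:3]=[N:9]2` is a bicycle with bridgeheads C2 and C5. Three bridges of two atoms each join them: N9 and N3 linked by a double bond, C7 and N8 linked by a double bond, and a pair of saturated carbons. One of that pair is a methylene on C2, and the other bears the dimethylamide group and is bonded to C5. C2 is also bonded to N8, and C5 is also bonded to C7. C5-N3 and N9-C2 break. The two nitrogens leave as `N#N`. In the ring left behind, C5-C7 rises to a double bond, C2-N8 rises to a double bond and N8-C7 drops to a single bond. That ring is the six-membered `CN(C)C(=O)[C@@H]1C=CN=CC1`, with the amide still on its carbon.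

The forecaster reasoned that the driving force should be very large. It argued that two weak carbon-nitrogen single bonds would be traded for the triple bond of dinitrogen and a conjugated diene. The forecaster concluded that so favourable a fragmentation should have an early transition state. It reasoned that the stabilisation of the products would arrive well before the breaking bonds were gone. The forecaster thought both lengths at the transition state should show only a partial stretch. It pictured electron density from a stretching C5-N3 spreading onto the imine system of C7 and N8, and it expected C2 to lose its nitrogen partner with less of that help. It expected C5-N3 to be the longer of the two at the transition state. The forecaster judged that losing a nitrogen bridge from a bicycle of this kind should be easy on heating, easier than shedding a two-carbon bridge.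

Now the calculation, energy first. Energies are given in enthalpy at B3LYP-D3(BJ)/def2-TZVP//B3LYP-D3(BJ)/def2-SVP in the gas phase, unless something else is named, and a barrier is counted from the minimum at the reactant end of the path. For this fragmentation the calculation gives a 4.4 kcal/mol barrier in enthalpy above the minimum at the reactant end of the path at B3LYP-D3(BJ)/def2-TZVP//B3LYP-D3(BJ)/def2-SVP in the gas phase. The blind forecast of 17.0 kcal/mol for the barrier in enthalpy above the minimum at the reactant end of the path at B3LYP-D3(BJ)/def2-TZVP//B3LYP-D3(BJ)/def2-SVP in the gas phase lies 12.6 kcal/mol over the calculated value. For the whole step there is a -41.3 kcal/mol reaction energy in enthalpy between the minima at the two ends of the path at B3LYP-D3(BJ)/def2-TZVP//B3LYP-D3(BJ)/def2-SVP in the gas phase. The optimised saddle point carries a single imaginary frequency of 509i cm-1, and the path has a single stage.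

Next, the geometry of the two breaking bonds. The reactant end of the path has C5-N3 measuring 1.51 Å at the reactant end of the path and N9-C2 measuring 1.51 Å. The transition state has C5-N3 measuring 1.87 Å at the transition state. The forecast of 2.18 Å for C5-N3 is 0.31 Å longer than the calculated value. The partner bond comes out with N9-C2 measuring 1.77 Å. The forecast of 2.05 Å for N9-C2 is 0.28 Å longer than the calculated value. Of the stretching of the two breaking bonds in the imaginary mode, C5-N3 makes up 55%; of the stretching of the two breaking bonds in the imaginary mode, N9-C2 makes up 45%.

Then the electronic side, where charges are IAO charges and bond orders are Wiberg bond orders in the IAO basis, at B3LYP-D3(BJ)/def2-SVP. The two breaking bonds stand at a bond order of 0.55 for C5-N3 at the transition state and a bond order of 0.60 for N9-C2. The remaining bonds of the list show a bond order of 1.26 for C5-C7, a bond order of 2.34 for N3-N9 and a bond order of 1.26 for C2-N8. Then comes a bond order of 1.58 for N8-C7. The charges on the departing nitrogens start with -0.10 e on N3 at the reactant end of the path and -0.10 e on N9. The transition state has -0.06 e on N3 at the transition state and -0.05 e on N9.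

How far have the breaking bonds come? C5-N3 has made 41% of its change in bond order, and N9-C2 has made 35% of its change in bond order. The two breaking bonds have made 38% of their change in bond order on average. The blind forecast that the transition state would be early holds: this is an early transition state.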